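A: In `Br[C@@H:6]1[CH:3]=[CH:1][O:7]1>>Br/[CH:6]=[CH:3]\[CH:1]=[O:7]` the bond that has to break is O7-C6, and no bond has to be made between atoms that were apart. The other three bonds change order: O7-C1 rises to a double bond, C3-C6 rises to a double bond, and C1-C3 drops to a single bond.

B: What does the ring hold as drawn?

A: Four atoms: C6, C3, C1 and O7, with the bromine on C6. Once O7-C6 is gone, an open chain remains, with the bromine still on C6 and a carbonyl group at C1.

A: As drawn, from left to right, this step is a four-electron ring opening of a 2H-oxete.

B: Where do the structures come from?

A: The saddle point and the minima on both sides were optimised at B3LYP-D3(BJ)/def2-SVP. Each further level is a single point on those geometries. The level is B3LYP-D3(BJ)/def2-SVP in the gas phase and the energies are given in electronic energy, unless something else is named; a barrier is counted from the reactant at its lowest located minimum.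

B: How high is the saddle point at the level of the geometry, and what separates the two sides? And how far do those numbers differ once the level changes?

A: The ring opens over a 30.3 kcal/mol barrier in electronic energy above the reactant at its lowest located minimum at B3LYP-D3(BJ)/def2-SVP in the gas phase. Between the two sides the calculation finds a reaction energy of -28.7 kcal/mol in electronic energy between the separate, relaxed molecules of the two sides at B3LYP-D3(BJ)/def2-SVP in the gas phase.

B: What comes out at B3LYP/def2-SVP, the name closest to that one?

A: That single point has a 30.9 kcal/mol barrier in electronic energy above the reactant at its lowest located minimum at B3LYP/def2-SVP//B3LYP-D3(BJ)/def2-SVP in the gas phase. For the two sides it has a reaction energy of -28.3 kcal/mol in electronic energy between the separate, relaxed molecules of the two sides at B3LYP/def2-SVP//B3LYP-D3(BJ)/def2-SVP in the gas phase. Going from B3LYP-D3(BJ)/def2-SVP to B3LYP/def2-SVP//B3LYP-D3(BJ)/def2-SVP, in electronic energy in the gas phase, moves the barrier, counted from the reactant at its lowest located minimum, by 0.6 kcal/mol, which counts as about the same.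

B: Now keep the name of the method and change the basis set. What does B3LYP-D3(BJ)/def2-TZVP give?

A: Here the saddle point stands at a 29.2 kcal/mol barrier in electronic energy above the reactant at its lowest located minimum at B3LYP-D3(BJ)/def2-TZVP//B3LYP-D3(BJ)/def2-SVP in the gas phase. The two sides come out with a reaction energy of -29.1 kcal/mol in electronic energy between the separate, relaxed molecules of the two sides at B3LYP-D3(BJ)/def2-TZVP//B3LYP-D3(BJ)/def2-SVP in the gas phase. Going from B3LYP-D3(BJ)/def2-SVP to B3LYP-D3(BJ)/def2-TZVP//B3LYP-D3(BJ)/def2-SVP, in electronic energy in the gas phase, lowers the barrier, counted from the reactant at its lowest located minimum, by 1.1 kcal/mol.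

B: On to another name altogether, with that basis set: what about PBE0-D3(BJ)/def2-TZVP?

A: The step then carries a 34.1 kcal/mol barrier in electronic energy above the reactant at its lowest located minimum at PBE0-D3(BJ)/def2-TZVP//B3LYP-D3(BJ)/def2-SVP in the gas phase. Its two sides are separated by a reaction energy of -23.6 kcal/mol in electronic energy between the separate, relaxed molecules of the two sides at PBE0-D3(BJ)/def2-TZVP//B3LYP-D3(BJ)/def2-SVP in the gas phase. Going from B3LYP-D3(BJ)/def2-SVP to PBE0-D3(BJ)/def2-TZVP//B3LYP-D3(BJ)/def2-SVP, in electronic energy in the gas phase, raises the barrier, counted from the reactant at its lowest located minimum, by 3.8 kcal/mol.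

B: And ωB97X-D/def2-TZVP, on the same structures?

A: The single point there yields a 35.3 kcal/mol barrier in electronic energy above the reactant at its lowest located minimum at ωB97X-D/def2-TZVP//B3LYP-D3(BJ)/def2-SVP in the gas phase. For the open chain against the ring it yields a reaction energy of -25.1 kcal/mol in electronic energy between the separate, relaxed molecules of the two sides at ωB97X-D/def2-TZVP//B3LYP-D3(BJ)/def2-SVP in the gas phase. Going from B3LYP-D3(BJ)/def2-SVP to ωB97X-D/def2-TZVP//B3LYP-D3(BJ)/def2-SVP, in electronic energy in the gas phase, raises the barrier, counted from the reactant at its lowest located minimum, by 5.0 kcal/mol.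

B: What does M06-2X/6-31G(d), which differs in its basis set as well, say of this saddle point?

A: It assigns the ring opening a 39.1 kcal/mol barrier in electronic energy above the reactant at its lowest located minimum at M06-2X/6-31G(d)//B3LYP-D3(BJ)/def2-SVP in the gas phase. The two sides stand at a reaction energy of -23.0 kcal/mol in electronic energy between the separate, relaxed molecules of the two sides at M06-2X/6-31G(d)//B3LYP-D3(BJ)/def2-SVP in the gas phase. Going from B3LYP-D3(BJ)/def2-SVP to M06-2X/6-31G(d)//B3LYP-D3(BJ)/def2-SVP, in electronic energy in the gas phase, raises the barrier, counted from the reactant at its lowest located minimum, by 8.8 kcal/mol.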